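What sits on the reacting atoms of `C1CC1[N+:4](=[CH2:2])[O-:6].O=[N+]([O-])[C:7]1=[CH:5]CCC1>>O=[N+]([O-])[C@@:7]12CCC[C@@H:5]1[CH2:2][N:4](C1CC1)[O:6]2`? C7 carries the nitro group and belongs to a five-membered ring, and its double-bond partner C5 carries one hydrogen. N4 carries the cyclopropyl group and a formal positive charge, O6 carries a formal negative charge, and C2 is a methylene end. The drawn product settles which bonds must change. C2-C5 forms and O6-C7 forms. C2-N4 drops to a single bond, and so does C5-C7. The atoms C2, N4, O6, C7 and C5 then make up a ring of five atoms.

The step drawn here, read from left to right, is a 1,3-dipolar cycloaddition of a nitrone to an alkene. The group on the reacting carbon of the ring sits under the dipole's middle atom, and the ring that holds the reacting double bond points away from that atom.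

What would such a step cost, judged from the structures alone? The forecaster reasoned that the nitro group would lower the barrier. It expected attack on a trisubstituted alkene carbon to raise it, and it expected the new quaternary centre to raise it too. And what should the ring closure release? The forecaster reasoned that two sigma bonds would replace two pi bonds, and it expected a strongly exothermic step.

Answering either question needs a convention for the numbers: the level is ωB97M-V/def2-TZVP//B3LYP-D3(BJ)/def2-SVP in the gas phase, the energies are given in electronic energy and a barrier is counted from the separated molecules, unless something else is named. For the climb, the calculation finds an 8.9 kcal/mol barrier at ωB97M-V/def2-TZVP//B3LYP-D3(BJ)/def2-SVP in the gas phase, in electronic energy, above the separated molecules. The blind forecast of 13.0 kcal/mol for the barrier in electronic energy above the separated molecules at ωB97M-V/def2-TZVP//B3LYP-D3(BJ)/def2-SVP in the gas phase proved 4.1 kcal/mol too high.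

What does the same saddle point give in other kinds of energy? With zero-point energy counted, it carries a 10.3 kcal/mol barrier at ωB97M-V/def2-TZVP//B3LYP-D3(BJ)/def2-SVP in the gas phase, in electronic energy with zero-point energy, above the separated molecules. Enthalpy brings a 9.7 kcal/mol barrier at ωB97M-V/def2-TZVP//B3LYP-D3(BJ)/def2-SVP in the gas phase, in enthalpy, above the separated molecules. Free energy brings a 23.7 kcal/mol barrier at ωB97M-V/def2-TZVP//B3LYP-D3(BJ)/def2-SVP in the gas phase, in free energy (harmonic, 1 atm), above the separated molecules. The treatment of the low modes after Grimme yields a 24.2 kcal/mol barrier at ωB97M-V/def2-TZVP//B3LYP-D3(BJ)/def2-SVP in the gas phase, in free energy (low modes after Grimme, 1 atm), above the separated molecules. The standard state of a free energy for dissolved molecules is the reference concentration at which each species is counted. On that reference, the harmonic treatment comes to a 21.8 kcal/mol barrier at ωB97M-V/def2-TZVP//B3LYP-D3(BJ)/def2-SVP in the gas phase, in free energy (harmonic, 1 M), above the separated molecules. The low-mode treatment on the same reference comes to a 22.3 kcal/mol barrier at ωB97M-V/def2-TZVP//B3LYP-D3(BJ)/def2-SVP in the gas phase, in free energy (low modes after Grimme, 1 M), above the separated molecules.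

What hangs on the method, with the geometries held fixed? Across the methods, the barrier in electronic energy above the separated molecules in the gas phase, always with the saddle point and the minima on both sides as optimised at B3LYP-D3(BJ)/def2-SVP, comes to 2.6 kcal/mol at B3LYP-D3(BJ)/def2-SVP, 2.9 kcal/mol at B3LYP-D3(BJ)/6-31G(d), 5.0 kcal/mol at M06-2X/6-31G(d), 10.5 kcal/mol at ωB97X-D/def2-TZVP and 8.9 kcal/mol at ωB97M-V/def2-TZVP. Taking the comparisons one at a time, set against B3LYP-D3(BJ)/def2-SVP, B3LYP-D3(BJ)/6-31G(d)//B3LYP-D3(BJ)/def2-SVP moves the barrier, counted from the separated molecules, by 0.3 kcal/mol: the two values count as about the same; both barriers are in electronic energy in the gas phase. Next, set against B3LYP-D3(BJ)/def2-SVP, M06-2X/6-31G(d)//B3LYP-D3(BJ)/def2-SVP raises the barrier, counted from the separated molecules, by 2.4 kcal/mol; both barriers are in electronic energy in the gas phase. Finally, set against B3LYP-D3(BJ)/def2-SVP, ωB97X-D/def2-TZVP//B3LYP-D3(BJ)/def2-SVP raises the barrier, counted from the separated molecules, by 7.9 kcal/mol; both barriers are in electronic energy in the gas phase.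

Where does the step lead? The path ends with a reaction energy of -33.3 kcal/mol at ωB97M-V/def2-TZVP//B3LYP-D3(BJ)/def2-SVP in the gas phase, in electronic energy, between the minima at the two ends of the path. The calculation also holds a reaction energy of -25.5 kcal/mol at B3LYP-D3(BJ)/def2-SVP in the gas phase, in electronic energy, between the minima at the two ends of the path. It further contains a reaction energy of -41.8 kcal/mol at ωB97M-V/def2-TZVP//B3LYP-D3(BJ)/def2-SVP in the gas phase, in electronic energy, between the separate, relaxed molecules of the two sides. The blind forecast of -32.0 kcal/mol for the reaction energy in electronic energy between the separate, relaxed molecules of the two sides at ωB97M-V/def2-TZVP//B3LYP-D3(BJ)/def2-SVP in the gas phase proved 9.8 kcal/mol too high.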